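`C[C:4]1=[CH:1]CC[CH:9]=[CH:6]1.[CH2:5]=[O:3]`

Which groups sit on or next to the reacting atoms? A methyl group stands on C4, next to C1, in the step `C[C:4]1=[CH:1]CC[CH:9]=[CH:6]1.[CH2:5]=[O:3]>>C[C:4]1=[CH:6][C@@H:9]2CC[C@H:1]1[CH2:5][O:3]2`.

The step drawn here, read from left to right, is a hetero-Diels-Alder reaction of a diene with a heterodienophile.

What are the two molecules? The diene `C[C:4]1=[CH:1]CC[CH:9]=[CH:6]1` is a six-membered ring with double bonds C1-C4 and C6-C9, joined through C4-C6; two methylene groups link C1 to C9. The heterodienophile `[CH2:5]=[O:3]` is formaldehyde, with its double bond C5-O3.

What do the reacting atoms bear? C1 and C9 carry one hydrogen each, C5 carries two, and O3 carries none.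

Which bonds change? C1-C5 forms and C9-O3 forms. C1-C4, C6-C9 and C5-O3 each drop to a single bond, and C4-C6 rises to a double bond.

What is new in the product? A bridge of C5 and O3 spans C1 and C9, and both bridgeheads are stereocentres as drawn.

In this class two molecules meet at the saddle point; level, geometries and harmonic frequencies: B3LYP-D3(BJ)/def2-SVP, gas phase; both barriers count from the separated molecules.

Zero-point energy is what a molecule's vibrations keep at absolute zero; a barrier takes in its change from starting point to saddle point.

+2.4 kcal/mol: that is the correction of this step, whose barrier is 14.1 kcal/mol in electronic energy and 16.5 kcal/mol with zero-point energy.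

+2.0 kcal/mol is the median correction over 630 of the class's steps, and +1.4 kcal/mol to +2.5 kcal/mol holds four in five of them; the step told here lies inside that range.

With 2.0 kcal/mol added, the electronic barrier met the barrier with zero-point energy within 0.6 kcal/mol in at least four of five counted steps; the same serves for a further step of the class.

On this step the rule predicts 16.1 kcal/mol, the calculation finds 16.5 kcal/mol, 0.4 kcal/mol away, inside the margin.

How often such an estimate holds was counted on some computed cases of the class; for further cases it may hold less often.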